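`[CH2:3]=[CH2:1].C1CCC([C:5](=[O:9])[O:6][OH:10])C1`

Two molecules meet here. The first carries no substituent at all: C1 and C3, joined by the double bond, each hold two hydrogens. The second molecule carries a ring of five carbons. On that ring sits the carbonyl carbon C5, which holds O9 by a double bond and O6 by a single bond; O6 is joined to O10, and O10 holds H10. The reaction as drawn is `[CH2:3]=[CH2:1].C1CCC([C:5](=[O:9])[O:6][OH:10])C1>>[CH2:3]1[CH2:1][O:10]1.C1CCC([C:5]([OH:9])=[O:6])C1`.

As drawn, from left to right, this step is an epoxidation of an alkene by a peracid (the Prilezhaev reaction).

Which bonds have to change? Comparing the two sides of the arrow, C3-O10 and C1-O10 form, and C3-C1 drops to a single bond. O10-O6 breaks. O10-H10 breaks and H10-O9 forms. O6-C5 rises to a double bond, while C5-O9 drops to a single bond.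

How high is the barrier to all of this, and is it one number or several? Here the level is ωB97M-V/def2-TZVP//B3LYP-D3(BJ)/def2-SVP in the gas phase, energies are told in electronic energy and a barrier is measured from the separated molecules, save where something else is named. The calculation gives a 26.8 kcal/mol barrier in electronic energy above the separated molecules at ωB97M-V/def2-TZVP//B3LYP-D3(BJ)/def2-SVP in the gas phase.

What becomes of that figure from one kind of energy to the next? Adding zero-point energy, the same saddle point carries a 27.0 kcal/mol barrier in electronic energy with zero-point energy above the separated molecules at ωB97M-V/def2-TZVP//B3LYP-D3(BJ)/def2-SVP in the gas phase. In enthalpy it stands at a 26.6 kcal/mol barrier in enthalpy above the separated molecules at ωB97M-V/def2-TZVP//B3LYP-D3(BJ)/def2-SVP in the gas phase. Free energy brings a 36.5 kcal/mol barrier in free energy (harmonic, 1 atm) above the separated molecules at ωB97M-V/def2-TZVP//B3LYP-D3(BJ)/def2-SVP in the gas phase. Treating the low modes separately brings a 37.4 kcal/mol barrier in free energy (low modes after Grimme, 1 atm) above the separated molecules at ωB97M-V/def2-TZVP//B3LYP-D3(BJ)/def2-SVP in the gas phase.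

The standard state of a free energy is the reference concentration or pressure at which each species is taken to be present. Another standard state brings a 34.6 kcal/mol barrier in free energy (harmonic, 1 M) above the separated molecules at ωB97M-V/def2-TZVP//B3LYP-D3(BJ)/def2-SVP in the gas phase. Its counterpart with the separate treatment of the low modes is a 35.5 kcal/mol barrier in free energy (low modes after Grimme, 1 M) above the separated molecules at ωB97M-V/def2-TZVP//B3LYP-D3(BJ)/def2-SVP in the gas phase.

How large are these steps at the level that produced the geometries? At B3LYP-D3(BJ)/def2-SVP in the gas phase, enthalpy in place of electronic energy moves the barrier, counted from the separated molecules, by 0.2 kcal/mol: the two values count as about the same. In the same way, at B3LYP-D3(BJ)/def2-SVP in the gas phase, free energy (harmonic, 1 atm) in place of electronic energy raises the barrier, counted from the separated molecules, by 9.7 kcal/mol. For the last of the kinds above, at B3LYP-D3(BJ)/def2-SVP in the gas phase, free energy (low modes after Grimme, 1 M) in place of electronic energy raises the barrier, counted from the separated molecules, by 8.7 kcal/mol.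

What happens when the method changes and the structures stay? Level after level on the same structures (the saddle point and the minima on both sides, from B3LYP-D3(BJ)/def2-SVP), the barrier in electronic energy above the separated molecules in the gas phase reads 16.0 kcal/mol at B3LYP-D3(BJ)/def2-SVP, 16.9 kcal/mol at B3LYP/6-31G(d), 13.9 kcal/mol at B3LYP-D3(BJ)/6-31G(d), 19.1 kcal/mol at PBE0-D3(BJ)/def2-SVP and 26.8 kcal/mol at ωB97M-V/def2-TZVP. Each of these can be set beside the level of the geometries. Set against B3LYP-D3(BJ)/def2-SVP, B3LYP/6-31G(d)//B3LYP-D3(BJ)/def2-SVP moves the barrier, counted from the separated molecules, by 0.9 kcal/mol: the two values count as about the same; both barriers are in electronic energy in the gas phase. Set against B3LYP-D3(BJ)/def2-SVP, B3LYP-D3(BJ)/6-31G(d)//B3LYP-D3(BJ)/def2-SVP lowers the barrier, counted from the separated molecules, by 2.1 kcal/mol; both barriers are in electronic energy in the gas phase. Set against B3LYP-D3(BJ)/def2-SVP, PBE0-D3(BJ)/def2-SVP//B3LYP-D3(BJ)/def2-SVP raises the barrier, counted from the separated molecules, by 3.1 kcal/mol; both barriers are in electronic energy in the gas phase.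

And with a continuum around the molecules? The barrier, counted from the separated molecules, falls by 2.6 kcal/mol on the way from the gas phase into a conductor-like polarizable continuum model of acetonitrile, at B3LYP-D3(BJ)/def2-SVP, in electronic energy, and the barrier, counted from the separated molecules, falls by 1.9 kcal/mol on the way from the gas phase into the SMD (solvation model based on density) continuum model of acetonitrile, at B3LYP-D3(BJ)/def2-SVP, in electronic energy. For the second solvent, the barrier, counted from the separated molecules, falls by 1.3 kcal/mol on the way from the gas phase into a conductor-like polarizable continuum model of toluene, at B3LYP-D3(BJ)/def2-SVP, in electronic energy, and the barrier, counted from the separated molecules, moves by 0.9 kcal/mol on the way from the gas phase into the SMD (solvation model based on density) continuum model of toluene, at B3LYP-D3(BJ)/def2-SVP, in electronic energy: the two values count as about the same.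

Where does the step lead?

The step shows a reaction energy that comes to -55.9 kcal/mol in electronic energy between the minima at the two ends of the path at B3LYP-D3(BJ)/def2-SVP in the gas phase.

The step has a reaction energy that comes to -54.4 kcal/mol in electronic energy between the minima at the two ends of the path at ωB97M-V/def2-TZVP//B3LYP-D3(BJ)/def2-SVP in the gas phase.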